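A: The forecaster saw the structures, the bonds that change, the level and the medium. It saw nothing of the calculation: not one energy, length or bond order.

B: Then start from the drawing.

A: The step as drawn is `CO/[CH:1]=[CH:6]/[CH:2]=[CH:7]/COC/[CH:9]=[CH:8]/C>>CO[C@@H:1]1[C@H:8](C)[C@H:9]2COC[C@@H:7]2[CH:2]=[CH:6]1`.

B: What kind of step is that?

A: As drawn, from left to right, this step is an intramolecular Diels-Alder reaction.

B: Walk me through the atoms.

A: The diene runs C1, C6, C2, C7, with the methoxy group on C1. The dienophile is the double bond C9-C8, with a methyl group on C8. A chain of three atoms ties C7 to C9: a methylene, the ether oxygen and a second methylene.

B: And which bonds change?

A: Two bonds form, C7-C9 and C1-C8. C2-C6 rises to a double bond. C7-C2, C6-C1 and C9-C8 each drop to a single bond. The product as drawn holds a six-membered ring of carbon atoms and, fused to it, a five-membered ring with one oxygen. The ring fusion is trans: at the saddle point the two atoms on C7 and C9 that lie in neither ring are on opposite sides of that bond.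

B: From the drawing alone, how high should the barrier be?

A: The forecaster reasoned that the methoxy group would make the diene electron rich. It reasoned that a plain alkyl-substituted alkene would bring no activation. The forecaster concluded that the pairing would lack strong polarization. It expected the short tether to help by preorganizing the partners and also to cost something in the approach. The forecaster judged that the barrier would lie somewhat above that of an activated intermolecular case.

B: And the two new bonds?

A: The forecaster reasoned that the methoxy group would concentrate donor character at the remote end, C7. It reasoned that the tether would hold C7 closest to the dienophile. It expected the methyl group on C8 to hinder approach and to make that carbon less willing to accept bonding. The forecaster concluded that C7-C9 would be markedly more advanced than C1-C8.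

B: Where would that put the transition state on the path?

A: The forecaster judged that the forming distances would be intermediate and that neither bond would be close to its final length. It concluded that the transition state would be central.

B: Now the calculation. What are its terms?

A: Throughout, the level is ωB97M-V/def2-TZVP//B3LYP-D3(BJ)/def2-SVP in the gas phase, the energies are given in electronic energy and a barrier is counted from the minimum at the reactant end of the path, unless something else is named.

B: How high is the climb?

A: The calculation gives a barrier of 23.7 kcal/mol in electronic energy above the minimum at the reactant end of the path at ωB97M-V/def2-TZVP//B3LYP-D3(BJ)/def2-SVP in the gas phase. The blind forecast of 26.0 kcal/mol for the barrier in electronic energy above the minimum at the reactant end of the path at ωB97M-V/def2-TZVP//B3LYP-D3(BJ)/def2-SVP in the gas phase was 2.3 kcal/mol too high.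

B: And the energy of the whole step?

A: For that there is a reaction energy that comes to -32.4 kcal/mol in electronic energy between the minima at the two ends of the path at ωB97M-V/def2-TZVP//B3LYP-D3(BJ)/def2-SVP in the gas phase.

B: Back to the saddle point. What are the distances between the reacting carbons?

A: The optimised structure has C7-C9 at 2.10 Å at the transition state. The forecast of 2.15 Å for C7-C9 was 0.05 Å too long, which counts as a hit. The second forming bond appears as C1-C8 at 2.37 Å. The forecast of 2.40 Å for C1-C8 was 0.03 Å too long, which counts as a hit.

B: What do those bonds reach in the product?

A: The two values there are C7-C9 at 1.54 Å at the product end of the path and C1-C8 at 1.58 Å.

B: Distances are one measure. What about bond orders?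

A: For those, the charges are IAO charges and the bond orders are of Wiberg's kind, in the IAO basis, at B3LYP-D3(BJ)/def2-SVP. The forming bonds appear as C7-C9 with a bond order of 0.40 at the transition state and C1-C8 with a bond order of 0.31.

B: And the bonds of the old diene and dienophile?

A: Along the diene chain the calculation has C2-C6 with a bond order of 1.41, C7-C2 with a bond order of 1.42 and C6-C1 with a bond order of 1.43. The dienophile shows C9-C8 with a bond order of 1.46.

B: How far have the forming bonds come, then?

A: C7-C9 stands at 41% of its change in bond order, and C1-C8 stands at 33% of its change in bond order. On average the two forming bonds stand at 37% of their change in bond order. Along the path the bonds change in one stage.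

B: Where on the path does the transition state stand?

A: The blind forecast that the transition state would be central does not hold: this is an early transition state.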